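`C[N-:4][N+:6]#[C:9]C(F)(F)F.C[C:7]([N+](=O)[O-])=[CH2:5]>>C[N:4]1[N:6]=[C:9](C(F)(F)F)[CH2:5][C@@:7]1(C)[N+](=O)[O-]`

`C[N-:4][N+:6]#[C:9]C(F)(F)F.C[C:7](C)=[CH2:5]>>C[N:4]1[N:6]=[C:9](C(F)(F)F)[CH2:5][C:7]1(C)C`

The pair shown is made of two reactions of a single class: from left to right as drawn, a 1,3-dipolar cycloaddition of a nitrile imine to an alkene each time.

The single change between the two structures is one group on C7: a nitro group in the nitro member, a methyl group in the methyl member. Both left-hand sides hold the same nitrile imine, with a methyl group on N4, N6 in the middle and a trifluoromethyl group on C9. Beside it stands an alkene whose methylene end is C5 and whose other end, C7, bears a methyl group and the changed group. N4 has a formal negative charge and N6 a formal positive one. Each right-hand side is one molecule with a ring of five atoms, N4, N6, C9, C5 and C7, and those two formal charges are gone. Two bonds form in both members, C9-C5 and N4-C7. Reading across the drawing, C5-C7 drops to a single bond and C9-N6 drops to a double bond. No pair of atoms bonded on the left comes apart. The changed group stands directly on C7, an atom whose bonds change, on both sides of each reaction. On the right-hand side, C7 is the ring carbon bonded to N4 and C5.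

The four numbers rest on the structures optimised in the gas phase; lower means further towards the negative; at 1.0 kcal/mol or less apart, two reaction energies are too close to call; both reaction energies are defined alike: the difference between the separate, relaxed molecules of the two sides, with the left-hand side subtracted; neither the kind of energy nor the level changes: each number is an electronic reaction energy at B3LYP-D3(BJ)/def2-SVP.

For the reaction energy in the gas phase the calculation returns -71.4 kcal/mol for the nitro member and -70.1 kcal/mol for the methyl member; the difference comes to 1.3 kcal/mol, and the lower value belongs to the nitro member.

In a conductor-like polarizable continuum model of acetonitrile, -70.3 kcal/mol is computed as the reaction energy of the nitro member, -70.1 kcal/mol as that of the methyl member: a difference of 0.2 kcal/mol, too close to call.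

Run the methyl member's reaction forwards and the nitro member's backwards, on paper: the energy of that exchange is the methyl member's reaction energy less the nitro member's.

On going from the gas phase to the conductor-like model of acetonitrile the reaction energy of the nitro member shifts by +1.1 kcal/mol, the one of the methyl member by 0.0 kcal/mol; the difference reads +1.3 kcal/mol in the gas phase and +0.2 kcal/mol in the conductor-like model of acetonitrile and so changes by 1.1 kcal/mol.

From 178 reactions of this class 149 pairs were formed and counted: 0.8 kcal/mol is the median size of a difference's change, 1.1 kcal/mol that of a reaction energy's shift; in eight pairs out of ten the change is 1.2 kcal/mol or less; a lower member can be named in the gas phase in 101 pairs: in the conductor-like model of acetonitrile the same member is lower in 87, the other in none, and the call is too close in 14; that count includes this pair.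

If a further pair from the class is to be judged, no correction is applied: the difference in the gas phase is taken over in the conductor-like model of acetonitrile, and eight times out of ten that misses by 1.2 kcal/mol or less; in 87 of the 101 ranked pairs the lower member stays the same; the 0.8 kcal/mol of a difference compares with 1.1 kcal/mol for a reaction energy on its own: larger, though not double; the 1.2 kcal/mol reflects how the differences scatter, not how accurate the continuum model is.

This pair's own difference changes by 1.1 kcal/mol between the two settings, within the rule's 1.2 kcal/mol; the ranking that can be given in the gas phase, with the nitro member lower, is too close to call in the conductor-like model of acetonitrile.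

How often such an estimate holds was counted on some computed cases of the class; for further cases it may hold less often.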